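`O=c1o[cH:3][cH:1][c:9](C(F)(F)F)[cH:6]1.CO[C:2]#[C:8]C`

Consider first what stands around the reacting atoms. In the ring partner, the trifluoromethyl group stands on C9, the ring carbon bonded to both C6 and C1. C6 is also bonded to the ring carbonyl carbon, and C3 is bonded to the ring oxygen. C6, C3 and C1 each carry one hydrogen. In the other partner, C2 bears the methoxy group, C8 bears the methyl group, and a triple bond joins these two carbons. The reaction as drawn is `O=c1o[cH:3][cH:1][c:9](C(F)(F)F)[cH:6]1.CO[C:2]#[C:8]C>>CO[C:2]1=[C:8](C)[C@@H:3]2OC(=O)[C@H:6]1[C:9](C(F)(F)F)=[CH:1]2`.

The step drawn here, read from left to right, is a Diels-Alder reaction of a 2-pyrone with an alkyne.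

Two bonds form, C6-C2 and C3-C8. In the drawn product, C9-C1 rises to a double bond, C6-C9 drops to a single bond, C1-C3 drops to a single bond and C2-C8 drops from a triple to a double bond. How high is the saddle point of this step? What becomes of that figure when the kind of energy changes, and what becomes of it when the level of theory changes on unchanged geometries? Where does the step end?

For the discussion that follows, barriers are counted from the separated molecules; unless something else is named they are given in electronic energy, in the gas phase, at ωB97M-V/def2-TZVP//B3LYP-D3(BJ)/def2-SVP. The saddle point of this step presents a barrier in electronic energy above the separated molecules at ωB97M-V/def2-TZVP//B3LYP-D3(BJ)/def2-SVP in the gas phase that comes to 21.8 kcal/mol.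

Zero-point energy is the vibrational energy that a molecule retains even in its lowest quantum state. With this term included, the same saddle point presents a barrier in electronic energy with zero-point energy above the separated molecules at ωB97M-V/def2-TZVP//B3LYP-D3(BJ)/def2-SVP in the gas phase that comes to 22.6 kcal/mol. Enthalpy comes next, with a barrier in enthalpy above the separated molecules at ωB97M-V/def2-TZVP//B3LYP-D3(BJ)/def2-SVP in the gas phase that comes to 22.1 kcal/mol. The calculation then places the same structure at a barrier in free energy (harmonic, 1 atm) above the separated molecules at ωB97M-V/def2-TZVP//B3LYP-D3(BJ)/def2-SVP in the gas phase that comes to 36.3 kcal/mol. On the geometry's own level, going from electronic energy to free energy (harmonic, 1 atm) at B3LYP-D3(BJ)/def2-SVP in the gas phase raises the barrier, counted from the separated molecules, by 14.5 kcal/mol. A change in the treatment of low modes yields a barrier in free energy (low modes after Grimme, 1 atm) above the separated molecules at ωB97M-V/def2-TZVP//B3LYP-D3(BJ)/def2-SVP in the gas phase that comes to 36.7 kcal/mol. The other standard state brings a barrier in free energy (harmonic, 1 M) above the separated molecules at ωB97M-V/def2-TZVP//B3LYP-D3(BJ)/def2-SVP in the gas phase that comes to 34.4 kcal/mol. Its low-mode counterpart comes out as a barrier in free energy (low modes after Grimme, 1 M) above the separated molecules at ωB97M-V/def2-TZVP//B3LYP-D3(BJ)/def2-SVP in the gas phase that comes to 34.8 kcal/mol.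

The level of theory is the next thing to vary, and the geometries stay as they are. Keeping the structures of the saddle point and of the minima on both sides as B3LYP-D3(BJ)/def2-SVP gave them, the barrier in electronic energy above the separated molecules in the gas phase is 17.9 kcal/mol at B3LYP-D3(BJ)/def2-SVP, 17.2 kcal/mol at B3LYP-D3(BJ)/6-31G(d), 20.0 kcal/mol at M06-2X/6-31G(d), 23.0 kcal/mol at M06-2X/def2-TZVP and 21.8 kcal/mol at ωB97M-V/def2-TZVP. Each of the other levels can be set against the level of the geometries. For the first comparison, going from B3LYP-D3(BJ)/def2-SVP to B3LYP-D3(BJ)/6-31G(d)//B3LYP-D3(BJ)/def2-SVP, in electronic energy in the gas phase, moves the barrier, counted from the separated molecules, by 0.7 kcal/mol, which counts as about the same. For the second, going from B3LYP-D3(BJ)/def2-SVP to M06-2X/6-31G(d)//B3LYP-D3(BJ)/def2-SVP, in electronic energy in the gas phase, raises the barrier, counted from the separated molecules, by 2.1 kcal/mol. For the third, going from B3LYP-D3(BJ)/def2-SVP to M06-2X/def2-TZVP//B3LYP-D3(BJ)/def2-SVP, in electronic energy in the gas phase, raises the barrier, counted from the separated molecules, by 5.1 kcal/mol.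

Beyond the saddle point lies the product `COC1=C(C)[C@H]2C=C(C(F)(F)F)[C@@H]1C(=O)O2`.

The step has a reaction energy in electronic energy between the minima at the two ends of the path at B3LYP-D3(BJ)/def2-SVP in the gas phase that comes to -36.0 kcal/mol.

The step has a reaction energy in electronic energy between the minima at the two ends of the path at ωB97M-V/def2-TZVP//B3LYP-D3(BJ)/def2-SVP in the gas phase that comes to -41.1 kcal/mol.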